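Let us start with what the drawing gives us, and put the acetyl member on the board: `CC(=O)[C:2](C)=[N+:3]=[N-:5].FC[C:6]#[CH:7]>>CC(=O)[C@:2]1(C)[N:3]=[N:5][C:6](CF)=[CH:7]1`. The diazo carbon C2 bears a methyl group and an acetyl group, and the carbonyl carbon of that acetyl group sits directly on C2. On the other partner, `[CH:7]#[C:6]CF`, a fluoromethyl group stands on C6, and C7 is the terminal alkyne carbon with its hydrogen. Two bonds form, C2-C7 and N5-C6, so a ring of five atoms closes through C2, N3, N5, C6 and C7.

Now we make the one change. The phenyl member starts from `C[C:2](=[N+:3]=[N-:5])c1ccccc1`, with a phenyl group on C2 in place of the acetyl group. The methyl group stays, and so does the alkyne. So the varied group sits on an atom that gains a bond.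

What would one expect from these structures alone? The forecaster reasoned that the diazo compound would supply the filled orbital and the alkyne the empty one. It reasoned that whatever raises the filled orbital on C2 would speed the reaction. The forecaster thought the acetyl group would pull electron density out of the diazo unit and lower that orbital. The phenyl group was thought to be a mild donor that would raise the orbital and make C2 more nucleophilic toward C7. The forecaster concluded that the phenyl member would have the lower barrier, and it guessed a definite figure for the gap.

Energies are given in electronic energy at ωB97M-V/def2-TZVP//B3LYP-D3(BJ)/def2-SVP in the gas phase and a barrier is counted from the separated molecules, unless something else is named. The blind forecast that the phenyl member would have the lower barrier holds: the barrier in electronic energy above the separated molecules at ωB97M-V/def2-TZVP//B3LYP-D3(BJ)/def2-SVP in the gas phase for the phenyl member, 11.7 kcal/mol, is lower than that for the acetyl member, 13.7 kcal/mol. On the size of the gap, the blind forecast of 3.0 kcal/mol for the gap by which the phenyl member would lie below the other, both barriers taken in electronic energy above the separated molecules at ωB97M-V/def2-TZVP//B3LYP-D3(BJ)/def2-SVP in the gas phase, came out 1.0 kcal/mol too large, which counts as a hit. Taken from one member to the other, the barrier in electronic energy above the separated molecules at ωB97M-V/def2-TZVP//B3LYP-D3(BJ)/def2-SVP in the gas phase of the acetyl member lies 2.0 kcal/mol above that of the phenyl member.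

Now we look at the two transition states side by side. The charges are IAO charges and the bond orders are of Wiberg's kind, in the IAO basis, at B3LYP-D3(BJ)/def2-SVP. We ask about C2-C7, the bond at the varied atom, and then about N5-C6. The two members are about the same in the C2-C7 distance, the N5-C6 distance, the charge on N5, the charge on C7 and the charge on C6, all at the transition state. The transition state is early in both members. On C2 itself, the charge on C2 at the transition state of the acetyl member, 0.00 e, is more negative than that at the transition state of the phenyl member, 0.04 e.

Where does the step end? The reaction energy in electronic energy between the separate, relaxed molecules of the two sides at ωB97M-V/def2-TZVP//B3LYP-D3(BJ)/def2-SVP in the gas phase for the phenyl member, -55.4 kcal/mol, is lower than that for the acetyl member, -51.7 kcal/mol. The last line on the board goes to the level of the geometries, where the barrier in electronic energy above the separated molecules at B3LYP-D3(BJ)/def2-SVP in the gas phase for the phenyl member, 8.9 kcal/mol, is lower than that for the acetyl member, 10.6 kcal/mol.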